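`C[C@@H:7]([C:9](C1CC1)=[O:2])[Si:1](C)(C)C>>C/[CH:7]=[C:9](\C1CC1)[O:2][Si:1](C)(C)C`

`C[C@H:7]([C:9](CC#N)=[O:2])[Si:1](C)(C)C>>C/[CH:7]=[C:9](\CC#N)[O:2][Si:1](C)(C)C`

Each of the two reactions drawn here, read from left to right, is a 1,3-shift of a silyl group from carbon to oxygen.

One swap separates the two structures: the group on C9 is a cyclopropyl ring in the cyclopropyl member and a methylene carrying a cyano group in the cyanomethyl member. The rest of the two molecules is the same. Each reactant is a ketone: C9 is the carbonyl carbon, double-bonded to O2 and singly bonded to C7. C7 carries a methyl group, one hydrogen and the silicon Si1, and Si1 has three methyl groups of its own. In both members, Si1-C7 breaks and Si1-O2 forms. As drawn, C9-O2 drops to a single bond and C7-C9 rises to a double bond. Now the position of the changed group: it is bonded directly to C9, the middle atom of the C7-C9-O2 chain. C9 is neither end of the silyl shift and keeps all its neighbours, yet both of its bonds inside the chain change order as drawn. The cyclopropyl ring is attached through one ring carbon; in the cyanomethyl group, the cyano carbon is two bonds from C9. Each product is a silyl enol ether: O2 bears the trimethylsilyl group, and the double bond runs between C7, with its methyl group, and C9, with the changed group beside O2.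

No structure is optimised anew for the other kind of energy: geometries and harmonic frequencies are those of B3LYP-D3(BJ)/def2-SVP; the numbers compared are barriers at B3LYP-D3(BJ)/def2-SVP in the gas phase; a barrier means, for both members, the height above the reactant at its lowest located minimum; gaps of 1.0 kcal/mol or less are left uncalled; to get the zero-point-corrected energy, the harmonic vibrations' zero-point energy is added to the electronic energy.

The cyclopropyl member's barrier stands at 32.2 kcal/mol and the cyanomethyl member's at 34.9 kcal/mol in electronic energy; between the two lies a gap of 2.7 kcal/mol, the cyclopropyl member being the lower.

In the zero-point-corrected energy the calculation gives 31.1 kcal/mol for the cyclopropyl member and 33.8 kcal/mol for the cyanomethyl member: the cyclopropyl member has the lower one, by 2.7 kcal/mol.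

The change from electronic energy to the zero-point-corrected energy moves the cyclopropyl member's barrier by -1.1 kcal/mol and the cyanomethyl member's by -1.1 kcal/mol: taken as the cyanomethyl member's barrier less the cyclopropyl member's, the gap is +2.7 kcal/mol before the change and after, no move to the tenth.

Over 196 counted pairs, made of 185 reactions of this class, a gap moves by 0.2 kcal/mol in the median where a barrier moves by 0.9 kcal/mol (sizes alone), and by 0.3 kcal/mol or less in eight pairs of ten; the order that is called in electronic energy, in 127 pairs, stands in the zero-point-corrected energy in 122, is turned round in none and is too close to call in 5; the count holds this pair too.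

Where a further pair of the class comes in, the gap in the zero-point-corrected energy is usually found within 0.3 kcal/mol of the gap in electronic energy; against a gap's 0.2 kcal/mol, a barrier's own median move is 0.9 kcal/mol: twice as much or more; the 0.3 kcal/mol comes from the spread of the gaps' moves and holds nothing of the error of the harmonic treatment.

This pair's gap moves by 0.0 kcal/mol, within the 0.3 kcal/mol that eight of ten keep; and the order stands: the lower barrier is the cyclopropyl member's in electronic energy and in the zero-point-corrected energy.

How often such an estimate holds was counted on some computed cases of the class; for further cases it may hold less often.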